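A: The bonds at stake in `C[C:4]([CH3:7])=[CH:6][C-:8](C)[N+:9]#[C:5]c1cc(F)cc(F)c1>>C[C:4](=[CH2:7])/[CH:6]=[C:8](C)\[N:9]=[CH:5]\c1cc(F)cc(F)c1` are these: H7-C7 breaks and H7-C5 forms.

B: Where do those two carbons sit?

A: C7 is a methyl carbon on C4, and C5 carries the difluorophenyl ring and is bonded to N9. The chain C7, C4, C6, C8, N9, C5 links the two ends. The drawing has a formal minus on C8 and a formal plus on N9, and the product has neither.

B: What else has to change in the drawing?

A: C7-C4 rises to a double bond, C6-C8 rises to a double bond, C4-C6 drops to a single bond, and C5-N9 drops from a triple to a double bond.

B: So what do we call it?

A: The step drawn here, read from left to right, is a [1,6] shift of hydrogen from a methyl group, cis to the dipole on the far carbon of the vinyl group, to the nitrile carbon of a C-vinyl nitrile ylide, giving a 2-azatriene.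

B: Then three questions. How high is the saddle point? How far does that number move with the level and with the medium? Where does the step end?

A: Unless something else is named, an energy here is an electronic energy at ωB97M-V/def2-TZVP on geometries from B3LYP-D3(BJ)/def2-SVP in the gas phase and a barrier is counted from the reactant at its lowest located minimum. The climb comes out as a 14.4 kcal/mol barrier at ωB97M-V/def2-TZVP//B3LYP-D3(BJ)/def2-SVP in the gas phase, in electronic energy, above the reactant at its lowest located minimum.

B: And on those same geometries, with other levels?

A: Side by side, the barrier in electronic energy above the reactant at its lowest located minimum in the gas phase, always with the saddle point and the minima on both sides as optimised at B3LYP-D3(BJ)/def2-SVP, comes to 10.4 kcal/mol at B3LYP-D3(BJ)/def2-SVP, 10.8 kcal/mol at B3LYP-D3(BJ)/6-31G(d), 15.0 kcal/mol at M06-2X/def2-TZVP, 9.9 kcal/mol at PBE0-D3(BJ)/def2-TZVP and 14.4 kcal/mol at ωB97M-V/def2-TZVP.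

B: Take the level of the geometry as the reference. What does each swap do?

A: Begin with the change of basis set. There, in electronic energy in the gas phase, the change from B3LYP-D3(BJ)/def2-SVP to B3LYP-D3(BJ)/6-31G(d)//B3LYP-D3(BJ)/def2-SVP moves the barrier, counted from the reactant at its lowest located minimum, by 0.4 kcal/mol: the two values count as about the same.

B: And the two other functionals that stand apart from it?

A: For the first of them, in electronic energy in the gas phase, the change from B3LYP-D3(BJ)/def2-SVP to PBE0-D3(BJ)/def2-TZVP//B3LYP-D3(BJ)/def2-SVP moves the barrier, counted from the reactant at its lowest located minimum, by 0.5 kcal/mol: the two values count as about the same. For the second, in electronic energy in the gas phase, the change from B3LYP-D3(BJ)/def2-SVP to M06-2X/def2-TZVP//B3LYP-D3(BJ)/def2-SVP raises the barrier, counted from the reactant at its lowest located minimum, by 4.6 kcal/mol.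

B: Now the continuum models, two for each of two solvents.

A: Take the polar solvent. Here, at B3LYP-D3(BJ)/def2-SVP, in electronic energy, a conductor-like polarizable continuum model of acetonitrile in place of the gas phase raises the barrier, counted from the reactant at its lowest located minimum, by 1.4 kcal/mol. With its second model, at B3LYP-D3(BJ)/def2-SVP, in electronic energy, the SMD (solvation model based on density) continuum model of acetonitrile in place of the gas phase raises the barrier, counted from the reactant at its lowest located minimum, by 2.2 kcal/mol.

B: And the other solvent?

A: In that case, at B3LYP-D3(BJ)/def2-SVP, in electronic energy, a conductor-like polarizable continuum model of toluene in place of the gas phase moves the barrier, counted from the reactant at its lowest located minimum, by 0.8 kcal/mol: the two values count as about the same. Its second model brings a further entry: at B3LYP-D3(BJ)/def2-SVP, in electronic energy, the SMD (solvation model based on density) continuum model of toluene in place of the gas phase raises the barrier, counted from the reactant at its lowest located minimum, by 1.3 kcal/mol.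

B: Where does the step lead?

A: The step has a -19.8 kcal/mol reaction energy at B3LYP-D3(BJ)/def2-SVP in the gas phase, in electronic energy, between the minima at the two ends of the path. The path ends with a -24.6 kcal/mol reaction energy at ωB97M-V/def2-TZVP//B3LYP-D3(BJ)/def2-SVP in the gas phase, in electronic energy, between the minima at the two ends of the path.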